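`C[C:4]1=[C:5](C(F)(F)F)[CH2:6][S:3](=O)(=O)[CH2:1]1`

Two bonds have to break, C6-S3 and C1-S3, and no bond forms between atoms that start apart. What has to be known first is what the structures demand of the carbon skeleton. The reactant `C[C:4]1=[C:5](C(F)(F)F)[CH2:6][S:3](=O)(=O)[CH2:1]1` is a five-membered ring of S3, C1, C4, C5 and C6, with a methyl group on C4, a trifluoromethyl group on C5 and a double bond between C4 and C5. The products are `[CH2:1]=[C:4](C)[C:5](=[CH2:6])C(F)(F)F` and `O=S=O`. C6-C5 rises to a double bond, C4-C1 rises to a double bond, and C5-C4 drops to a single bond. C1 and C6, the two methylene carbons of the ring, become the methylene ends of the open chain.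

The saddle point of this step and the minima on both sides were optimised at B3LYP-D3(BJ)/def2-SVP in the gas phase. Every other level here is a single point on those geometries. A sceptic asks three things. How high is the saddle point at the level that located it? What does the whole step cost there? And how far do these numbers differ at other levels?

Energies are given in electronic energy at B3LYP-D3(BJ)/def2-SVP in the gas phase, unless something else is named, and a barrier is counted from the reactant at its lowest located minimum. For the loss of sulfur dioxide, the calculation gives a barrier of 20.9 kcal/mol in electronic energy above the reactant at its lowest located minimum at B3LYP-D3(BJ)/def2-SVP in the gas phase. The step as a whole carries an 8.0 kcal/mol reaction energy in electronic energy between the separate, relaxed molecules of the two sides at B3LYP-D3(BJ)/def2-SVP in the gas phase.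

What remains once the dispersion term is taken away, with the basis set kept? This single point brings a barrier of 21.2 kcal/mol in electronic energy above the reactant at its lowest located minimum at B3LYP/def2-SVP//B3LYP-D3(BJ)/def2-SVP in the gas phase. Beside it stands a 1.6 kcal/mol reaction energy in electronic energy between the separate, relaxed molecules of the two sides at B3LYP/def2-SVP//B3LYP-D3(BJ)/def2-SVP in the gas phase. At B3LYP-D3(BJ)/def2-SVP, in electronic energy, the D3(BJ) dispersion term moves the barrier, counted from the reactant at its lowest located minimum, by 0.3 kcal/mol, which counts as about the same.

What of another basis set, with the dispersion term kept? Here the barrier is a barrier of 23.9 kcal/mol in electronic energy above the reactant at its lowest located minimum at B3LYP-D3(BJ)/6-31G(d)//B3LYP-D3(BJ)/def2-SVP in the gas phase. The step then carries a 12.0 kcal/mol reaction energy in electronic energy between the separate, relaxed molecules of the two sides at B3LYP-D3(BJ)/6-31G(d)//B3LYP-D3(BJ)/def2-SVP in the gas phase. Going from B3LYP-D3(BJ)/def2-SVP to B3LYP-D3(BJ)/6-31G(d)//B3LYP-D3(BJ)/def2-SVP, in electronic energy in the gas phase, raises the barrier, counted from the reactant at its lowest located minimum, by 3.1 kcal/mol.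

And what of another functional and another basis set, both changed at once? On the same geometries the saddle point stands at a barrier of 34.3 kcal/mol in electronic energy above the reactant at its lowest located minimum at PBE0-D3(BJ)/def2-TZVP//B3LYP-D3(BJ)/def2-SVP in the gas phase. With it comes a 25.8 kcal/mol reaction energy in electronic energy between the separate, relaxed molecules of the two sides at PBE0-D3(BJ)/def2-TZVP//B3LYP-D3(BJ)/def2-SVP in the gas phase. Going from B3LYP-D3(BJ)/def2-SVP to PBE0-D3(BJ)/def2-TZVP//B3LYP-D3(BJ)/def2-SVP, in electronic energy in the gas phase, raises the barrier, counted from the reactant at its lowest located minimum, by 13.4 kcal/mol. Outside that comparison, ωB97M-V/def2-TZVP, which benchmarks usually find more accurate, gives this step a barrier of 34.9 kcal/mol and a reaction energy of +17.4 kcal/mol on the same geometries.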